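`COC(OC)[C:3]1=[C:2](OC)[CH2:1][N:4]=[N:6][CH2:9]1`

Let us begin with what you can read straight off the drawing. The molecule is built on a six-membered ring. C2 carries a methoxy group, and its ring neighbour C3 carries a dimethoxymethyl group, a carbon with two methoxy groups of its own and one hydrogen. C2 and C3 are joined by the ring's carbon-carbon double bond. Beside C2 sits C1, and beside C3 sits C9; both are methylene carbons with no substituent. C1 is bonded to N4, C9 is bonded to N6, and N4 and N6 are joined by a nitrogen-nitrogen double bond. So C1 has the methoxy-bearing carbon as its neighbour, and C9 has the carbon that bears the dimethoxymethyl group.

Here is the step as drawn: `COC(OC)[C:3]1=[C:2](OC)[CH2:1][N:4]=[N:6][CH2:9]1>>COC(OC)[C:3]([C:2](OC)=[CH2:1])=[CH2:9].[N:6]#[N:4]`. As drawn, from left to right, this step is a retro-Diels-Alder loss of dinitrogen from a 3,6-dihydropyridazine to a diene.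

Which bonds must change? C9-N6 and C1-N4 break. N4 and N6 leave as `N#N`, and what remains is `[CH2:1]=[C:2](OC)[C:3](=[CH2:9])C(OC)OC`, drawn with C2 doubly bonded to C1 and C3 doubly bonded to C9. C3-C2 drops to a single bond. One word on language before we go on: by bond order is meant the Wiberg bond order in the IAO basis.

What would one expect from these structures alone? The forecaster reasoned that six electrons would move in a cycle, so the step should run in one stage through a single transition state. Nitrogen with its triple bond would be a very stable fragment to lose, and the conjugated diene left behind should help as well. The forecaster argued that so large a driving force should place the transition state early. The forecaster reasoned that losing nitrogen should be easier than the same break-up of an all-carbon ring, and it guessed a barrier from that comparison. What about the two ends of the ring? The forecaster thought the methoxy group on C2 would stabilise the new double bond between C1 and C2. The dimethoxymethyl group on C3 was thought to offer no such help to the double bond between C3 and C9. The forecaster also supposed, mistakenly, that oxygen donation would ease any partial positive character at C1 as its bond to nitrogen loosened; in fact, donation through the ring's carbon-carbon double bond would ease such a charge at C9 instead. The forecaster concluded that C1-N4 would run ahead of C9-N6 along the path.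

Now walk the path from the reactant end. Unless something else is named, an energy here is an electronic energy at B3LYP-D3(BJ)/def2-SVP in the gas phase, and a barrier is counted from the minimum at the reactant end of the path. Keep your eye on the two carbon-nitrogen bonds. At 4% of the stretch of the path in which the bonds change the electronic energy at B3LYP-D3(BJ)/def2-SVP in the gas phase is 3.1 kcal/mol above the minimum at the reactant end of the path, with C9-N6 at 1.55 Å (bond order 0.90), C1-N4 at 1.62 Å (0.86).

Next, look for the top of the climb. Where does it lie? The transition state lies at 27% of the stretch of the path in which the bonds change. And what of that position? The blind forecast that the transition state would be early holds: judged by how far the bond changes have come, the transition state is early.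

How high is it? The climb comes out as a barrier of 9.3 kcal/mol in electronic energy above the minimum at the reactant end of the path at B3LYP-D3(BJ)/def2-SVP in the gas phase. Beside it stands a barrier of 12.8 kcal/mol in electronic energy above the minimum at the reactant end of the path at ωB97M-V/def2-TZVP//B3LYP-D3(BJ)/def2-SVP in the gas phase. As for the height, the blind forecast of 28.0 kcal/mol for the barrier in electronic energy above the minimum at the reactant end of the path at B3LYP-D3(BJ)/def2-SVP in the gas phase was 18.7 kcal/mol too high.

Now the shape of the whole path. The blind forecast that the path would run in one stage holds: along the path the bonds change in one stage.

Do the two carbon-nitrogen bonds change together or one after the other? C1-N4 is half changed at 33% of the stretch of the path in which the bonds change, and C9-N6 is half changed at 38% of that stretch. The blind forecast that C1-N4 would change before C9-N6 along the path stays open: the calculation does not settle it.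

Now take one more point, and read the same two bonds there. At 98% of the stretch of the path in which the bonds change the electronic energy at B3LYP-D3(BJ)/def2-SVP in the gas phase is 24.2 kcal/mol below the minimum at the reactant end of the path, with C9-N6 at 2.50 Å (bond order 0.05), C1-N4 at 2.56 Å (0.05). The point at 98% of that stretch is not the path's end: its energy stands 11.8 kcal/mol above the minimum at the product end of the path. The calculation gives a reaction energy of -36.0 kcal/mol in electronic energy between the minima at the two ends of the path at B3LYP-D3(BJ)/def2-SVP in the gas phase. B3LYP-D3(BJ)/def2-SVP puts this step's reaction energy too high: on the same geometries ωB97M-V/def2-TZVP gives -41.2 kcal/mol.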